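The ring of atoms in which the bonds change can be read from the drawn step, `CC(=O)O/[CH:9]=[CH:4]/[CH:2]=[CH2:7].c1coc(C[CH:5]=[O:6])c1>>CC(=O)O[C@@H:9]1[CH:4]=[CH:2][CH2:7][O:6][C@H:5]1Cc1ccco1`. Six atoms make it up: C9, C4, C2 and C7 from the chain of `[CH2:7]=[CH:2]/[CH:4]=[CH:9]/OC(C)=O`, C5 and O6 from the aldehyde end of `[O:6]=[CH:5]Cc1ccco1`. Around that ring, C9-C5 forms and C7-O6 forms. C5-O6 drops to a single bond, C9-C4 and C2-C7 drop to single bonds, and C4-C2 rises to a double bond. The acetate group stays on C9, and the methylene carrying the furan ring stays on C5. In the calculation the transition state is exo. The step drawn here, read from left to right, is a hetero-Diels-Alder reaction of a diene with a heterodienophile.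

Open points for later me: how high is this saddle point above the starting molecules? What happens to that height when the energy is no longer bare electronic energy? And what happens when the same geometries go to other levels?

Unless something else is named, barriers are counted from the separated molecules and given in electronic energy, in the gas phase, at ωB97M-V/def2-TZVP//B3LYP-D3(BJ)/def2-SVP. On that footing the step has a barrier that comes to 24.8 kcal/mol above the separated molecules, in electronic energy at ωB97M-V/def2-TZVP//B3LYP-D3(BJ)/def2-SVP in the gas phase.

Now the kinds of energy, one at a time, on this same saddle point. Zero-point energy comes first, and the step has a barrier that comes to 27.1 kcal/mol above the separated molecules, in electronic energy with zero-point energy at ωB97M-V/def2-TZVP//B3LYP-D3(BJ)/def2-SVP in the gas phase. Next is enthalpy, with a barrier that comes to 26.0 kcal/mol above the separated molecules, in enthalpy at ωB97M-V/def2-TZVP//B3LYP-D3(BJ)/def2-SVP in the gas phase. Then free energy with harmonic modes: the step has a barrier that comes to 41.7 kcal/mol above the separated molecules, in free energy (harmonic, 1 atm) at ωB97M-V/def2-TZVP//B3LYP-D3(BJ)/def2-SVP in the gas phase. Treating the low modes after Grimme, the step has a barrier that comes to 42.3 kcal/mol above the separated molecules, in free energy (low modes after Grimme, 1 atm) at ωB97M-V/def2-TZVP//B3LYP-D3(BJ)/def2-SVP in the gas phase. Last comes the standard state. A standard state is the reference pressure of a gas or the reference concentration of dissolved molecules to which a free energy is referred. Changing it, the harmonic free energy gives a barrier that comes to 39.8 kcal/mol above the separated molecules, in free energy (harmonic, 1 M) at ωB97M-V/def2-TZVP//B3LYP-D3(BJ)/def2-SVP in the gas phase, and the low-mode free energy gives a barrier that comes to 40.4 kcal/mol above the separated molecules, in free energy (low modes after Grimme, 1 M) at ωB97M-V/def2-TZVP//B3LYP-D3(BJ)/def2-SVP in the gas phase.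

Then the level. The geometries stay as they are from here on. Level after level on the same structures (the saddle point and the minima on both sides, from B3LYP-D3(BJ)/def2-SVP), the barrier in electronic energy above the separated molecules in the gas phase reads 19.0 kcal/mol at B3LYP-D3(BJ)/def2-SVP, 17.7 kcal/mol at PBE0-D3(BJ)/def2-SVP, 24.7 kcal/mol at ωB97X-D/6-311+G(d,p) and 24.8 kcal/mol at ωB97M-V/def2-TZVP. Two of these go down as shifts. Set against B3LYP-D3(BJ)/def2-SVP, PBE0-D3(BJ)/def2-SVP//B3LYP-D3(BJ)/def2-SVP lowers the barrier, counted from the separated molecules, by 1.3 kcal/mol; both barriers are in electronic energy in the gas phase. Set against B3LYP-D3(BJ)/def2-SVP, ωB97X-D/6-311+G(d,p)//B3LYP-D3(BJ)/def2-SVP raises the barrier, counted from the separated molecules, by 5.7 kcal/mol; both barriers are in electronic energy in the gas phase.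

The drawn product is `CC(=O)O[C@@H:9]1[CH:4]=[CH:2][CH2:7][O:6][C@H:5]1Cc1ccco1`, a six-membered ring with its double bond at C4-C2. The step has a -14.9 kcal/mol reaction energy between the minima at the two ends of the path, in electronic energy at B3LYP-D3(BJ)/def2-SVP in the gas phase. The step also has a -18.2 kcal/mol reaction energy between the minima at the two ends of the path, in electronic energy at ωB97M-V/def2-TZVP//B3LYP-D3(BJ)/def2-SVP in the gas phase.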